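In `Cl[C:2]#[N+:7][O-:6].COC(=O)C1=CC(=O)[CH:1]=[CH:5]C1=O>>COC(=O)C1=CC(=O)[C@H:1]2[O:6][N:7]=[C:2](Cl)[C@H:5]2C1=O`, the bonds to be made are C2-C5 and O6-C1, and nothing has to be broken outright. Two bonds form, and two others lose bond order: C5-C1 drops to a single bond, and C2-N7 drops from a triple to a double bond. O6-N7 is drawn single on both sides.

Take the small molecule on the left. Chlorine sits on C2, C2 is triple-bonded to N7, and N7 carries O6. N7 bears a formal plus charge and O6 a formal minus charge. The two ends of that chain, C2 and O6, are the atoms that take on new partners, and N7 takes no new bond.

The other molecule is a six-membered ring with two ketone carbonyls opposite each other and two ring double bonds. One of those double bonds carries the ester group. C1 and C5 are the two CH carbons of the other one, and that is the double bond that reacts. The ester-bearing double bond stands unchanged in the product, as do both ketones and the ester group. C1 is joined to one ketone carbon and C5 to the other, and the ketone carbon next to C5 is the one bonded to the ester-bearing ring carbon.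

In the product as drawn, C2 has landed on C5 and O6 on C1. A new five-membered ring runs C1, O6, N7, C2, C5, and it shares C1 and C5 with the six-membered ring. Chlorine stays on C2, which keeps a double bond to N7. C1 and C5 each keep their hydrogen and are now stereocentres, and the product carries no formal charges.

At the saddle point the reacting atoms form a ring of five atoms. How high is the climb to that point?

Energies are electronic, at B3LYP-D3(BJ)/def2-SVP; the barrier is counted from the complex of the two partners; each number in a solvent rests on single points at the gas-phase geometries and is set against the gas phase; 0.5 kcal/mol or less counts as about the same. The calculation gives this addition a barrier of 9.9 kcal/mol in the gas phase. For acetonitrile, the conductor-like model raises the barrier by 0.2 kcal/mol; SMD raises it by 0.1 kcal/mol: both count as about the same as in the gas phase. For toluene, the conductor-like model raises the barrier by 0.1 kcal/mol; SMD raises it by 0.1 kcal/mol: both count as about the same as in the gas phase. Between the two solvents in the conductor-like model the barrier differs by 0.1 kcal/mol, which counts as about the same. By charge is meant the IAO charge. The labelled atoms are the CH carbons C1 and C5 of the ring, the chlorine-bearing carbon C2, and N7 and O6 of the small molecule; at them C2-C5 and O6-C1 form, C5-C1 drops to a single bond and C2-N7 drops to a double bond. At the transition state the labelled atoms bear 0.19 e less charge, signs aside, than at the reactant end of the path. Take 100 steps computed alike whose labelled atoms bear over 0.10 e less charge, signs aside, at the transition state: acetonitrile in the conductor-like model lowers the barrier in 31 of them, leaves it about the same in 35 and raises it in 34; this step is among the 35 with about the same barrier; in SMD acetonitrile leaves this step's barrier about the same.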